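The question: what does "the barrier" mean for the step `c1ccc([Se:7]c2ccccn2)nc1.FC(F)(F)[C:9](=[O:2])[O:3][OH:6]>>c1ccc([Se:7](c2ccccn2)=[O:6])nc1.FC(F)(F)[C:9]([OH:2])=[O:3]`, when one saddle point can be quoted as several numbers, all correct?

Two bonds form, Se7-O6 and H6-O2, and two break, O6-H6 and O6-O3. O6 is the terminal oxygen of the peroxide unit and carries H6; O3 joins it to C9, which also bears the trifluoromethyl group and O2 as a double bond. Se7 is bonded to two ring carbons and keeps both. In the same step, C9-O2 drops to a single bond and O3-C9 rises to a double bond.

As drawn, from left to right, this step is an oxidation of a selenide to the selenoxide by a peracid.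

Three things are open. How high does the saddle point stand above the two separated molecules? How does that number move from one kind of energy to the next? And where does the step end?

Here the level is ωB97M-V/def2-TZVP//B3LYP-D3(BJ)/def2-SVP in the gas phase, energies are told in electronic energy and a barrier is measured from the separated molecules, save where something else is named. The calculation places the saddle point at a 7.1 kcal/mol barrier at ωB97M-V/def2-TZVP//B3LYP-D3(BJ)/def2-SVP in the gas phase, in electronic energy, above the separated molecules. This is the bare electronic figure, and each kind of energy below is a new reading of the same saddle point and the same two molecules.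

Zero-point energy comes in first, and the climb stands at a 6.5 kcal/mol barrier at ωB97M-V/def2-TZVP//B3LYP-D3(BJ)/def2-SVP in the gas phase, in electronic energy with zero-point energy, above the separated molecules. Enthalpy is next, with a 6.9 kcal/mol barrier at ωB97M-V/def2-TZVP//B3LYP-D3(BJ)/def2-SVP in the gas phase, in enthalpy, above the separated molecules. How does the count look once free energy is taken? The calculation has a 17.7 kcal/mol barrier at ωB97M-V/def2-TZVP//B3LYP-D3(BJ)/def2-SVP in the gas phase, in free energy (harmonic, 1 atm), above the separated molecules. The other standard state gives a 15.8 kcal/mol barrier at ωB97M-V/def2-TZVP//B3LYP-D3(BJ)/def2-SVP in the gas phase, in free energy (harmonic, 1 M), above the separated molecules.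

What remains is the treatment of the soft vibrations. The treatment of low modes after Grimme gives each vibration an entropy between that of a harmonic oscillator and that of a free rotor, closer to the rotor the softer the vibration, while zero-point energy and enthalpy stay harmonic. With that treatment the saddle point stands at a 20.1 kcal/mol barrier at ωB97M-V/def2-TZVP//B3LYP-D3(BJ)/def2-SVP in the gas phase, in free energy (low modes after Grimme, 1 atm), above the separated molecules. On the other standard state, the figure is an 18.2 kcal/mol barrier at ωB97M-V/def2-TZVP//B3LYP-D3(BJ)/def2-SVP in the gas phase, in free energy (low modes after Grimme, 1 M), above the separated molecules.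

Where does the step lead? It leads to `[O:6]=[Se:7](c1ccccn1)c1ccccn1` and `[O:3]=[C:9]([OH:2])C(F)(F)F`, with O6 on Se7 and the former H6 on O2. The step has a -43.0 kcal/mol reaction energy at ωB97M-V/def2-TZVP//B3LYP-D3(BJ)/def2-SVP in the gas phase, in electronic energy, between the minima at the two ends of the path. The same path has a -40.1 kcal/mol reaction energy at B3LYP-D3(BJ)/def2-SVP in the gas phase, in electronic energy, between the minima at the two ends of the path.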